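The groups at the reacting atoms can be read from the drawing: `C[N+:5](C)([O-:1])[CH2:4]/[CH:8]=[CH:6]/c1ccccn1>>C[N:5](C)[O:1][C@H:6](c1ccccn1)[CH:8]=[CH2:4]`. The step drawn here, read from left to right, is a [2,3]-Meisenheimer rearrangement of an allylic amine oxide.

What does the left side hold? N5 carries a formal positive charge and four substituents: two methyl groups, O1 with a formal negative charge, and the methylene carbon C4. C4 is joined to C8, and C8 is double-bonded to C6. C6 bears one hydrogen and a pyridine ring, attached through the ring carbon next to the ring nitrogen. The reacting atoms make up an open chain, running O1, N5, C4, C8, C6.

What does the right side hold? The product is a neutral hydroxylamine derivative and an isomer of the amine oxide. O1 has no formal charge and links N5 to C6. N5 has no formal charge either and now has three substituents. C6 is a stereocentre, drawn with one configuration, and its substituents are O1, hydrogen, the pyridine ring and C8. C4 is a terminal methylene carbon, and with C8 it makes up a vinyl group.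

Which bonds differ between the two sides? C6-O1 is a new bond, joining the two ends of the chain. C4-N5 is lost. C8-C4 rises to a double bond, and C6-C8 drops to a single bond.

The two levels differ in how the energy is computed, not in the structures: the geometries are those of B3LYP-D3(BJ)/def2-SVP; a reaction energy is the difference between the reactant and the product, each at its lowest located minimum; all energies are electronic energies in the gas phase. From B3LYP-D3(BJ)/def2-SVP to ωB97M-V/def2-TZVP this step's reaction energy goes from -12.0 kcal/mol to -10.7 kcal/mol, a shift of +1.3 kcal/mol. Over 91 counted steps of this class, the shift has its median at +3.3 kcal/mol; +1.3 kcal/mol to +4.1 kcal/mol holds eight of ten; this step is among those counted and lies at the lower end of that span. As to a further step of the class, its reaction energy at B3LYP-D3(BJ)/def2-SVP plus 3.3 kcal/mol stands for the one at ωB97M-V/def2-TZVP, give or take 2.0 kcal/mol (how far that span reaches from its median); the margin is on the shift between the two levels alone, not on how accurate either level is; a margin of more than half the median (2.0 kcal/mol on 3.3 kcal/mol) leaves the sign of the shift settled in eight cases of ten and its size open between +1.3 kcal/mol and +4.1 kcal/mol: what carries over is which way, not how far. For this step the rule yields -12.0 kcal/mol plus 3.3 kcal/mol, that is -8.7 kcal/mol, against -10.7 kcal/mol at ωB97M-V/def2-TZVP; the two values lie 2.0 kcal/mol apart, inside the margin; the rule aside, only 1.3 kcal/mol separates the value at B3LYP-D3(BJ)/def2-SVP from the value at ωB97M-V/def2-TZVP: the estimate lies further off than that.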